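Which bonds change in `c1c(c[c:7]c(c1/C=N/O)OC[CH:9]=[CH2:1])C1CCC(CC1)=C>>C1C(CCC(c2cc(/C=N/O)c3[c:7]([C@H:9](CO3)[CH2:1])c2)C1)=C`, how long are they at the transition state, and how large is the barrier?

C7 is a carbon of the benzene ring that bears no hydrogen and carries the unpaired electron. One of its neighbours bears the oxygen of the allyl ether, and the other bears a hydrogen. The oxygen is joined to a methylene group, and that methylene group to C9, which carries a hydrogen and is double-bonded to the terminal methylene carbon C1. The oxime group sits on the far side of the oxygen-bearing carbon, and the methylenecyclohexyl group sits on the ring carbon next but one to C7. Comparing the two sides of the arrow, C9-C7 forms, nothing breaks, and C1-C9 drops to a single bond, which leaves the unpaired electron on C1.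

In kind, the step is a five-membered ring closure by an aryl radical on an allyl group.

At the transition state, how long is the new bond C9-C7, and how does C1-C9 compare with its length on either side? The saddle point has a C9-C7 length of 2.31 Å in the transition structure and a C1-C9 distance of 1.34 Å in the transition structure. Against these stand a C1-C9 distance of 1.32 Å in the path's first minimum, a C1-C9 distance of 1.48 Å at the product end and a C9-C7 distance of 1.52 Å at the path's end.

How high is the barrier, and what is the reaction energy?

The neural network potential OrbMol v2 provided the energies and coordinates. For the energies, the scale is gas-phase free energy (low modes after Grimme, 1 atm and 298 K), from the starting minimum. The computation gives a barrier that comes to 2.8 kcal/mol. For the step as a whole there is a reaction energy of -33.1 kcal/mol from start to end of the path. The path was followed from one starting conformer. The potential was fitted to ωB97M-V/def2-TZVPD.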